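`C/[N+:2]([CH2-:4])=[CH:9]/C#N.CO[C:3](C)=[CH2:7]`

Two bonds have to be made here, C9-C3 and C4-C7, and you find both in the drawing: `C/[N+:2]([CH2-:4])=[CH:9]/C#N.CO[C:3](C)=[CH2:7]>>CO[C@@:3]1(C)[C@H:9](C#N)[N:2](C)[CH2:4][CH2:7]1`. The step drawn here, read from left to right, is a 1,3-dipolar cycloaddition of an azomethine ylide to an alkene.

What is the ylide? It is `[CH2-:4]/[N+:2](C)=[CH:9]\C#N`. N2 carries the formal plus charge and a methyl group. It is singly bonded to C4, a methylene end with the formal minus charge, and doubly bonded to C9, which bears one hydrogen and the cyano group.

And the alkene? It is `[CH2:7]=[C:3](C)OC`. C7 is a methylene end, doubly bonded to C3, and C3 bears a methoxy group and a methyl group.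

Which end meets which? C9-C3 forms at the carbon with the methoxy group, and C4-C7 forms between the two methylene ends. What has to be broken? Nothing outright, and C3-C7 and N2-C9 each drop to a single bond.

What is new in the product, `CO[C@:3]1(C)[CH2:7][CH2:4][N:2](C)[C@H:9]1C#N`? A five-membered ring closes through N2, C4, C7, C3 and C9, N2 is neutral, and C3 and C9 are both stereocentres as drawn.

Harmonic frequencies, geometries and energies all come from B3LYP-D3(BJ)/def2-SVP, gas phase; both barriers are heights above the separated molecules; throughout this class two molecules meet at the saddle point. The energy that vibrations keep at absolute zero, the zero-point energy, differs between starting point and saddle point: that difference is added to the electronic barrier. This step shows 2.6 kcal/mol as electronic barrier and 4.2 kcal/mol with zero-point energy, hence a correction of +1.6 kcal/mol. 170 of this class's steps give a median correction of +1.5 kcal/mol; their middle four fifths span +1.1 kcal/mol to +1.9 kcal/mol; the step told here lies inside that range. For a further step of the class: its electronic barrier plus 1.5 kcal/mol, margin 0.4 kcal/mol: enough in at least four of five counted steps. Here: 2.6 kcal/mol plus 1.5 kcal/mol makes 4.1 kcal/mol, against 4.2 kcal/mol computed: 0.1 kcal/mol apart, inside the margin.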